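Begin with the ring of six atoms in which the bonds change, a chair at the saddle point, and read its atoms off the reaction as drawn: `N#Cc1ccc([C@@H:9]([O:8][CH:7]=[CH2:4])[CH:2]=[CH2:1])cc1>>N#Cc1ccc(/[CH:9]=[CH:2]/[CH2:1][CH2:4][CH:7]=[O:8])cc1`. As drawn, from left to right, this step is a Claisen-type [3,3]-sigmatropic rearrangement of an allyl vinyl or allyl aryl ether, sulfide or amine.

What do you have on the left? An ether, `[CH2:4]=[CH:7][O:8][C@@H:9]([CH:2]=[CH2:1])c1ccc(C#N)cc1`. Its oxygen, O8, carries two carbon arms. One arm is a vinyl group: C7 is bonded to O8 and double-bonded to the methylene end C4. The other arm starts at C9, which bears a hydrogen, an aromatic ring and a second vinyl group, in which C2 is double-bonded to the methylene end C1. You can now trace the reacting atoms as an open chain in the reactant: C4, C7, O8, C9, C2, C1.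

And on the right? An aldehyde, `N#Cc1ccc(/[CH:9]=[CH:2]/[CH2:1][CH2:4][CH:7]=[O:8])cc1`, with C7 as its carbonyl carbon and O8 as its carbonyl oxygen. From C7 a chain of two methylene groups, C4 and C1, runs to C2, and C2 is double-bonded to C9, drawn as a trans alkene with the aromatic ring on C9.

Which bonds change? One bond forms: C4-C1 closes between the two methylene ends. One bond breaks: O8-C9 is lost, and the two arms of the ether part at that point. Four further bonds change their order. C7-O8 rises to a double bond, and so does C9-C2. C4-C7 drops to a single bond, and so does C2-C1.

What does this step bear at its reacting atoms? C1 and C4 are bare methylene ends, and C2 and C7 each carry one hydrogen. O8 bears nothing beyond its two carbons. The one substituent stands on C9: a benzene ring, joined to C9 through one ring carbon, with a cyano group at the opposite ring position. C9 is also the one stereocentre of the reactant, drawn with a defined configuration. In the product C9 is a carbon of the double bond, and the stereocentre is gone.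

Energies are electronic, at B3LYP-D3(BJ)/def2-SVP in the gas phase, counted from the minimum at the reactant end of the path; how far a bond has come means the share made of its change in Wiberg bond order between the path's two ends. The barrier comes to 22.8 kcal/mol, the reaction energy to -21.4 kcal/mol. The saddle point has C4-C1 at 2.50 Å (bond order 0.24) and O8-C9 at 1.94 Å (bond order 0.41). On the mean the two forming and breaking bonds have come 40% of their way at the saddle point; the 2,117 steps of its class computed alike show a median of 44%, eight of ten between 37% and 54%: this step lies inside that span. Cut in two at their median reaction energy, -16.3 kcal/mol, these steps part so: the more downhill half has its saddle points at a median of 41%, the other half at 46%: in this class the bonds have come less far at the saddle points of the more downhill steps; this step is of the more downhill half. Its class beside two others computed alike, in the order of their median reaction energies; each gives that median and the median of how far the bonds have come at the saddle points: 258 steps of the kind a 1,3-dipolar cycloaddition of an azomethine ylide to an alkene: -43.0 kcal/mol, 27%; this step's own class, 2,117 steps: -16.3 kcal/mol, 44%; 508 steps of the kind a [1,5]-sigmatropic hydrogen shift: -3.4 kcal/mol, 49%.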